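How high is the barrier in `Clc1ccc([N:1]=[N+:3]=[N-:5])cc1.Cl[C:6]#[CH:8]>>Clc1ccc(-[n:1]2[n:3][n:5][c:6](Cl)[cH:8]2)cc1`, and what does its transition state look like?

The forecaster's first thought on seeing these structures was that the azide would have to bend from its linear arrangement and that the alkyne would be a poor partner for it. Before we follow that thought any further, let us pause on the drawing and read it together.

The step drawn here, read from left to right, is a 1,3-dipolar cycloaddition of an azide to an alkyne. Partner A is `[N-:5]=[N+:3]=[N:1]c1ccc(Cl)cc1`, which bears N1, N3 and N5, and partner B is `[CH:8]#[C:6]Cl`, which bears C6 and C8. On the left, N1 bears the para-chlorophenyl ring, N3 stands in the middle of the three nitrogens, and N5 is the free end of the chain. On the alkyne, C6 bears the chlorine and C8 bears the hydrogen. Two bonds form, N1-C8 and N5-C6. Keep your eye on those two bonds for the rest of this answer. The product as drawn holds a five-membered ring of three nitrogens and two carbons. In it the carbon with the chlorine, C6, is joined to N5, and the aryl ring stays on N1.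

With the drawing in hand, we can return to the forecast. The forecaster reasoned that the aryl group would lower the barrier only slightly and that the para chlorine would be electronically mild. The forecaster reasoned that bringing two molecules together would add an entropic penalty in free energy. The forecaster concluded that the barrier would stay high. At the transition state both new bonds should be only partly formed. The forecaster expected N1-C8 to be the more favourable interaction, and it reasoned that this bond should be somewhat shorter than N5-C6, the bond at the carbon with the chlorine. The forecaster judged that a strongly exergonic step with two long forming bonds would have a central transition state.

Now let us go through the calculation one item at a time. We will take the barrier, then the two lengths, then the position of the transition state on the path. The setting, unless another is named: free energy (harmonic, 1 atm), ωB97M-V/def2-TZVP//B3LYP-D3(BJ)/def2-SVP, the gas phase, with a barrier measured from the separated molecules.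

The saddle point of this step has a single imaginary frequency of 438i cm-1. Along the path the bonds change in one stage. So what does it cost to reach that point? Think of the climb in two parts: the reshaping of each molecule, and then the attraction between the reshaped pair. The reshaping costs 17.9 kcal/mol of electronic energy to distort partner A into its transition-state shape at B3LYP-D3(BJ)/def2-SVP in the gas phase. For the other molecule the bill is 9.7 kcal/mol of electronic energy to distort partner B into its transition-state shape at B3LYP-D3(BJ)/def2-SVP in the gas phase. Against these two stands an electronic interaction energy of -11.4 kcal/mol between the two distorted partners at the transition state at B3LYP-D3(BJ)/def2-SVP in the gas phase. The 17.9 kcal/mol of electronic energy to distort partner A, the 9.7 kcal/mol of electronic energy to distort partner B and the electronic interaction energy of -11.4 kcal/mol between them add up to the barrier of 16.2 kcal/mol in electronic energy above the separated molecules at B3LYP-D3(BJ)/def2-SVP in the gas phase. Counted as free energy, the step has a 32.4 kcal/mol barrier in free energy (harmonic, 1 atm) above the separated molecules at ωB97M-V/def2-TZVP//B3LYP-D3(BJ)/def2-SVP in the gas phase. The blind forecast of 28.5 kcal/mol for the barrier in free energy (harmonic, 1 atm) above the separated molecules at ωB97M-V/def2-TZVP//B3LYP-D3(BJ)/def2-SVP in the gas phase came out 3.9 kcal/mol too low.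

While we are with the separate molecules, look at their frontier orbitals. The gap from the HOMO of partner B to the LUMO of partner A at B3LYP-D3(BJ)/def2-SVP, 6.2 eV, is smaller than the gap from the HOMO of partner A to the LUMO of partner B at B3LYP-D3(BJ)/def2-SVP, 7.3 eV. For the whole step, the calculation has a reaction energy of -59.7 kcal/mol in free energy (harmonic, 1 atm) between the separate, relaxed molecules of the two sides at ωB97M-V/def2-TZVP//B3LYP-D3(BJ)/def2-SVP in the gas phase.

Now for your second question, the look of the transition state. Take the new bond at N1 to begin with. The optimised structure has N1-C8 measuring 2.20 Å at the transition state. The forecast of 2.17 Å for N1-C8 came out 0.03 Å too short, which counts as a hit.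

Then comes the new bond at the chlorine-bearing carbon. The same structure has N5-C6 measuring 2.19 Å. The forecast of 2.30 Å for N5-C6 came out 0.11 Å too long, which counts as a hit.

Lengths alone leave open how far the bonds have come, and for that we need one more convention. Here the bond orders are of Wiberg's kind, in the IAO basis and the charges are IAO charges, at B3LYP-D3(BJ)/def2-SVP. The two partners hold a net charge of 0.01 e on partner A at the transition state and a net charge of -0.01 e on partner B at the transition state. For the forming bonds the calculation has N1-C8 with a bond order of 0.27 at the transition state and N5-C6 with a bond order of 0.28. Among the bonds already present in the reactants, the structure has N3-N5 with a bond order of 2.15 and C8-C6 with a bond order of 2.49. N1-C8 has made 22% of its change in bond order, and N5-C6 has made 21% of its change in bond order. The forming pair has a synchronicity of 0.99 at the transition state. On average the two forming bonds stand at 22% of their change in bond order at the transition state. The blind forecast that the transition state would be central does not hold: the transition state is early.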